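The reaction as drawn is `C/[N+:6]([O-:8])=[CH:1]/C1CC1.COC[N:7]=[CH2:9]>>COC[N:7]1[C@@H:1](C2CC2)[N:6](C)[O:8][CH2:9]1`. In `C/[N+:6]([O-:8])=[CH:1]/C1CC1`, C1 carries one hydrogen and a three-membered carbon ring, and it is double-bonded to N6. That nitrogen bears a methyl group, the positive formal charge and O8, which holds the negative formal charge. In `COC[N:7]=[CH2:9]`, N7 bears the methoxymethyl group and is double-bonded to C9, a methylene end with no substituent.

As drawn, from left to right, this step is a 1,3-dipolar cycloaddition of a nitrone to an imine.

Two bonds form: C1-N7 and O8-C9. C1-N6 drops to a single bond, and N7-C9 drops to a single bond. The drawn product, `COC[N:7]1[CH2:9][O:8][N:6](C)[C@@H:1]1C1CC1`, holds a five-membered ring in which N7, C1, N6, O8 and C9 are joined in that sequence. The methoxymethyl group stays on N7, the methyl group stays on N6, and the three-membered carbon ring stays on C1.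

The saddle point of this step and the minima on both sides were optimised at B3LYP-D3(BJ)/def2-SVP, and every other level named below is a single point on those geometries. At the saddle point the reacting atoms form a ring of five atoms, and the arrangement is endo. Two questions remain open. How high is the barrier at each level, and how far apart do the numbers lie? What does the reaction energy come to at each of them?

What follows is electronic energy at B3LYP-D3(BJ)/def2-SVP in the gas phase, with each barrier counted from the separated molecules, wherever nothing else is named.

Taking the other levels one at a time, from B3LYP-D3(BJ)/def2-SVP to B3LYP/6-31G(d)//B3LYP-D3(BJ)/def2-SVP the barrier, counted from the separated molecules, rises by 9.8 kcal/mol; both barriers are in electronic energy in the gas phase. Next, with the basis set kept, from B3LYP-D3(BJ)/def2-SVP to PBE0-D3(BJ)/def2-SVP//B3LYP-D3(BJ)/def2-SVP the barrier, counted from the separated molecules, falls by 1.5 kcal/mol; both barriers are in electronic energy in the gas phase. The third single point changes both functional and basis set, and from B3LYP-D3(BJ)/def2-SVP to ωB97X-D/def2-TZVP//B3LYP-D3(BJ)/def2-SVP the barrier, counted from the separated molecules, rises by 6.4 kcal/mol; both barriers are in electronic energy in the gas phase.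

As for the barriers themselves, with the saddle point and the minima on both sides kept as optimised at B3LYP-D3(BJ)/def2-SVP, the barrier in electronic energy above the separated molecules in the gas phase comes to 5.1 kcal/mol at B3LYP-D3(BJ)/def2-SVP, 14.9 kcal/mol at B3LYP/6-31G(d), 3.6 kcal/mol at PBE0-D3(BJ)/def2-SVP and 11.5 kcal/mol at ωB97X-D/def2-TZVP.

The two sides of the reaction remain to be set against each other. The calculation gives a -24.2 kcal/mol reaction energy in electronic energy between the separate, relaxed molecules of the two sides at B3LYP-D3(BJ)/def2-SVP in the gas phase. Next in the same order of levels comes a -15.9 kcal/mol reaction energy in electronic energy between the separate, relaxed molecules of the two sides at B3LYP/6-31G(d)//B3LYP-D3(BJ)/def2-SVP in the gas phase. Beside it stands a -31.3 kcal/mol reaction energy in electronic energy between the separate, relaxed molecules of the two sides at PBE0-D3(BJ)/def2-SVP//B3LYP-D3(BJ)/def2-SVP in the gas phase, and the remaining level gives a -24.0 kcal/mol reaction energy in electronic energy between the separate, relaxed molecules of the two sides at ωB97X-D/def2-TZVP//B3LYP-D3(BJ)/def2-SVP in the gas phase.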